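`CO[C:5]([CH:6]=[CH2:3])=[CH2:2].c1ccc([CH:9]=[S:1])cc1>>CO[C:5]1=[CH:6][CH2:3][S:1][C@@H:9](c2ccccc2)[CH2:2]1`

`O=C[C:5]([CH:6]=[CH2:3])=[CH2:2].c1ccc([CH:9]=[S:1])cc1>>O=C[C:5]1=[CH:6][CH2:3][S:1][C@@H:9](c2ccccc2)[CH2:2]1`

As drawn, from left to right, either reaction is a hetero-Diels-Alder reaction of a diene with a thiocarbonyl compound.

Single change between the two drawings: the methoxy member has a methoxy group on C5, the formyl member a formyl group on C5. All else is drawn alike. Each diene is a four-carbon chain, C2, C5, C6, C3, with double bonds C2-C5 and C6-C3 joined by the single bond C5-C6. The partner in both is thiobenzaldehyde: S1 double-bonded to C9, and C9 carrying a phenyl ring and one hydrogen. Two bonds form, C2-C9 and C3-S1. Nothing breaks outright, but C2-C5, C6-C3 and C9-S1 each drop to a single bond, and C5-C6 rises to a double bond. Note where the changed group sits: C5 is an inner carbon of the diene and gets neither new bond, but it is bonded directly to C2, which gets C2-C9. Its other neighbour, C6, links it to C3. Products: a six-membered ring of five carbons and S1, running C5, C6, C3, S1, C9, C2. C5-C6 is its one double bond, the methoxy or formyl group stays on C5, and the phenyl ring stands on C9, now a stereocentre.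

The geometries come from B3LYP-D3(BJ)/def2-SVP for both levels; all barriers here are electronic energies in the gas phase; two barriers that lie 1.0 kcal/mol or less apart count as too close to call; a barrier means, for both members, the height above the separated molecules. The members are compared by their exo transition states, and the endo ones are left out.

The methoxy member's barrier stands at 10.7 kcal/mol and the formyl member's at 7.4 kcal/mol at M06-2X/def2-TZVP; the formyl member's is the lower by 3.3 kcal/mol.

At ωB97M-V/def2-TZVP the calculation gives 11.2 kcal/mol for the methoxy member and 8.2 kcal/mol for the formyl member: the two lie 3.0 kcal/mol apart, and the formyl member has the lower barrier.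

With the change of level the methoxy member's barrier moves by +0.5 kcal/mol and the formyl member's by +0.8 kcal/mol; with its sign, as the formyl member's barrier less the methoxy member's, the gap reads -3.3 kcal/mol and then -3.0 kcal/mol: a move of 0.3 kcal/mol.

With 99 pairs of 135 reactions of this class counted, the same change of level moves a barrier by 0.7 kcal/mol in the median and a pair's gap by 0.2 kcal/mol, sizes without sign; eight of ten gaps move by 0.3 kcal/mol or less; the order that is called at M06-2X/def2-TZVP, in 68 pairs, stands at ωB97M-V/def2-TZVP in 63, is turned round in none and is too close to call in 5; this pair is one of those counted.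

Where a further pair of the class comes in, what the gap is at M06-2X/def2-TZVP serves as the estimate at ωB97M-V/def2-TZVP, and eight of ten stay within 0.3 kcal/mol of that; against a gap's 0.2 kcal/mol, a barrier's own median move is 0.7 kcal/mol: twice as much or more; what is counted is what the change of level does to a pair's gap, not the error of either level.

Worked on this pair: a move of 0.3 kcal/mol, within the allowance of 0.3 kcal/mol; the order of the two holds, with the formyl member the lower at M06-2X/def2-TZVP as at ωB97M-V/def2-TZVP.

How often such an estimate holds was counted on some computed cases of the class; for further cases it may hold less often.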